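In `CC[CH:2]=[C:3]=O.CCO[CH:5]=[CH2:6]>>CCO[C@H:5]1[C:3](=O)[C@H:2](CC)[CH2:6]1` the bonds to make are C2-C6 and C3-C5, while C2-C3 and C5-C6 each drops to a single bond. The step drawn here, read from left to right, is a [2+2] cycloaddition of a ketene with an alkene to a cyclobutanone.

On the left stands the ketene `CC[CH:2]=[C:3]=O`: C3 carries the oxygen through a double bond, and C2 carries one hydrogen and an ethyl group. Its partner is the alkene `[CH2:6]=[CH:5]OCC`, an enol ether in which C5 carries one hydrogen and an ethoxy group, bound through the ether oxygen, and C6 is a methylene end. On the right stands the cyclobutanone `CCO[C@@H:5]1[CH2:6][C@@H:2](CC)[C:3]1=O`, whose four ring atoms run C3, C2, C6, C5 and back to C3. C3 is the ketone carbon of the ring, flanked by C2 and C5. C2 bears the ethyl group and one hydrogen, C5 bears the ethoxy group and one hydrogen, and C6 is a ring methylene between them. C2 and C5 stand diagonally across the ring from each other, and each is drawn as a stereocentre with a set configuration.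

A reaction energy is the difference between the separate, relaxed molecules of the two sides; both levels are run on one set of geometries, from B3LYP-D3(BJ)/def2-SVP; all energies are electronic energies in the gas phase. For this step the calculation gives a reaction energy of -19.4 kcal/mol at M06-2X/def2-TZVP and of -22.5 kcal/mol at ωB97M-V/def2-TZVP: a shift of -3.1 kcal/mol. In this class, with 85 steps counted, the same change of level shifts the reaction energy by -2.9 kcal/mol in the median, by -3.6 kcal/mol to -2.5 kcal/mol in eight of ten; among those counted, this step lies inside that span. Given a further step of the class, its reaction energy at M06-2X/def2-TZVP less 2.9 kcal/mol stands for the one at ωB97M-V/def2-TZVP; the margin is 0.7 kcal/mol, as far as that span reaches from the median; what the margin covers is the shift's spread among the counted steps, not the error of either level. On this step: -19.4 kcal/mol less 2.9 kcal/mol gives -22.3 kcal/mol, where ωB97M-V/def2-TZVP gives -22.5 kcal/mol; the difference, 0.2 kcal/mol, is inside the margin.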